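Bonds to make and break, read off `COC=[C:4]=[O:2].C[C:1](F)=[C:3]=O>>CO/C=[C:4]1/[O:2][C:3](=O)[C@@:1]1(C)F`: C1-C4 and C3-O2 form, C1-C3 drops to a single bond, and C4-O2 drops to a single bond. The step drawn here, read from left to right, is a [2+2] cycloaddition of two ketenes to a 4-alkylidene beta-lactone (the diketene type). On the left stand two open-chain molecules. In the methoxy ketene, C4 is the central carbon of the cumulated unit, double-bonded to O2 and to a methine carbon, and that methine carbon carries the methoxy group. In the other ketene, C3 is the central carbon, double-bonded to its own oxygen and to C1, and C1 carries a methyl group and a fluorine. On the right stands one molecule, with a four-membered ring of three carbons and one oxygen. Its members run C1, C3, O2, C4. The new C1-C4 bond joins the two carbon frameworks, and the new C3-O2 bond puts O2 between C3 and C4. No bond is lost outright. C3 is now the carbonyl carbon of the lactone. The double bond from C4 to the methine carbon now stands outside the ring. C1 has four different substituents: methyl, fluorine, C3 and C4. The drawing gives it one configuration. The energies are electronic, in the gas phase; a reaction energy is the difference between the separate, relaxed molecules of the two sides; the geometries come from B3LYP-D3(BJ)/def2-SVP and stay the same at both levels. This step's reaction energy is -49.5 kcal/mol at B3LYP-D3(BJ)/def2-SVP and -43.1 kcal/mol at B3LYP-D3(BJ)/def2-TZVP: the reaction energy shifts by +6.4 kcal/mol. Within the class, over 134 counted steps, the median shift is +6.4 kcal/mol and eight of ten fall between +5.9 kcal/mol and +7.2 kcal/mol; this step, one of those counted, lies inside that span. On a further step of the class, the reaction energy at B3LYP-D3(BJ)/def2-TZVP is estimated as the one at B3LYP-D3(BJ)/def2-SVP plus 6.4 kcal/mol, with a margin of 0.8 kcal/mol, that span's farthest reach from its median; the margin is on the shift between the two levels alone, not on how accurate either level is. On this step -49.5 kcal/mol plus 6.4 kcal/mol gives -43.1 kcal/mol, which is the value computed at B3LYP-D3(BJ)/def2-TZVP to the tenth. This step's reaction energy is better taken from ωB97M-V/def2-TZVP, which on the same geometries gives -50.2 kcal/mol.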